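Bonds to account for in `[CH:2]#[N+:7][CH2-:6].CC(C)(C)C[C:4]#[CH:1]>>CC(C)(C)C[C:4]1=[CH:1][CH2:6][N:7]=[CH:2]1`: C2-C4 forms and C6-C1 forms, and no bond breaks as drawn. C4-C1 and C2-N7 are each drawn triple on the left and double on the right. N7 carries the formal positive charge, with C2 on one side and C6, the methylene end with the formal negative charge, on the other. C4 bears a methylene that leads to a tert-butyl group, and C1 is the terminal carbon with its hydrogen. The product ring as drawn has five members: C4, C1, C6, N7 and C2.

As drawn, from left to right, this step is a 1,3-dipolar cycloaddition of a nitrile ylide to an alkyne.

The saddle point and the minima on both sides were optimised at B3LYP-D3(BJ)/def2-SVP, in gas phase, and each other level here is a single point on those geometries. So what is open? How high is the barrier to this saddle point? What does a change of level do to that number on the same structures, and by how much? How large is the reaction energy at each level?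

One convention for these notes: unless something else is named, barriers are counted from the separated molecules and given in electronic energy, in the gas phase, at B3LYP-D3(BJ)/def2-SVP.

Shifts come first. Two of the other levels share a name with the geometry's level, and they open the list. For the first of the pair, going from B3LYP-D3(BJ)/def2-SVP to B3LYP/6-31G(d)//B3LYP-D3(BJ)/def2-SVP, in electronic energy in the gas phase, raises the barrier, counted from the separated molecules, by 3.4 kcal/mol. For the second, going from B3LYP-D3(BJ)/def2-SVP to B3LYP-D3(BJ)/def2-TZVP//B3LYP-D3(BJ)/def2-SVP, in electronic energy in the gas phase, raises the barrier, counted from the separated molecules, by 1.3 kcal/mol. Then the two levels with other names. With the first of these, going from B3LYP-D3(BJ)/def2-SVP to M06-2X/6-31G(d)//B3LYP-D3(BJ)/def2-SVP, in electronic energy in the gas phase, moves the barrier, counted from the separated molecules, by 0.2 kcal/mol: the two values count as about the same. With the other, going from B3LYP-D3(BJ)/def2-SVP to PBE0-D3(BJ)/def2-TZVP//B3LYP-D3(BJ)/def2-SVP, in electronic energy in the gas phase, moves the barrier, counted from the separated molecules, by 0.2 kcal/mol: the two values count as about the same.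

Now the barriers themselves, in the same order of levels. The starting point is the geometry's own level, with a barrier of 7.7 kcal/mol above the separated molecules, in electronic energy at B3LYP-D3(BJ)/def2-SVP in the gas phase. For the first single point, the calculation has a barrier of 11.1 kcal/mol above the separated molecules, in electronic energy at B3LYP/6-31G(d)//B3LYP-D3(BJ)/def2-SVP in the gas phase. The second single point gives a barrier of 9.0 kcal/mol above the separated molecules, in electronic energy at B3LYP-D3(BJ)/def2-TZVP//B3LYP-D3(BJ)/def2-SVP in the gas phase. Then comes a barrier of 7.9 kcal/mol above the separated molecules, in electronic energy at M06-2X/6-31G(d)//B3LYP-D3(BJ)/def2-SVP in the gas phase. The fourth single point has a barrier of 7.5 kcal/mol above the separated molecules, in electronic energy at PBE0-D3(BJ)/def2-TZVP//B3LYP-D3(BJ)/def2-SVP in the gas phase.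

Now the reaction energies, in the same order again. The geometry's own level carries a -91.1 kcal/mol reaction energy between the separate, relaxed molecules of the two sides, in electronic energy at B3LYP-D3(BJ)/def2-SVP in the gas phase. The first single point carries a -88.9 kcal/mol reaction energy between the separate, relaxed molecules of the two sides, in electronic energy at B3LYP/6-31G(d)//B3LYP-D3(BJ)/def2-SVP in the gas phase. The second has a -85.8 kcal/mol reaction energy between the separate, relaxed molecules of the two sides, in electronic energy at B3LYP-D3(BJ)/def2-TZVP//B3LYP-D3(BJ)/def2-SVP in the gas phase. The third has a -97.6 kcal/mol reaction energy between the separate, relaxed molecules of the two sides, in electronic energy at M06-2X/6-31G(d)//B3LYP-D3(BJ)/def2-SVP in the gas phase. The fourth closes the list with a -97.7 kcal/mol reaction energy between the separate, relaxed molecules of the two sides, in electronic energy at PBE0-D3(BJ)/def2-TZVP//B3LYP-D3(BJ)/def2-SVP in the gas phase.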